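A forecaster working on this step saw the structures, the bonds that change, the level, the medium and the question asked; it saw no number of the calculation. The step as drawn is `C[Si](C)(C)C[C:2](/[CH:5]=[C:9](/C)[O:1][SiH3:8])=[O:7]>>C[Si](C)(C)C/[C:2](=[CH:5]/[C:9](C)=[O:1])[O:7][SiH3:8]`. As drawn, from left to right, this step is a 1,5-shift of a silyl group between the two oxygens of a silyl enol ether of a 1,3-dicarbonyl compound. In the reactant the silyl group sits on O1. O1 is joined to C9, which also carries a methyl group and is drawn double to C5. C5 is joined to C2, which carries the trimethylsilylmethyl group and the carbonyl oxygen O7. Read across the arrow, O7-Si8 forms and O1-Si8 breaks. C2-C5 and C9-O1 each rise to a double bond, and O7-C2 and C5-C9 each drop to a single bond. The silyl group ends up on the other oxygen, so the carbonyl group now stands at C9.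

The forecaster reasoned that silicon would expand readily to a pentacoordinate, trigonal-bipyramidal arrangement, and mistakenly took both oxygens to be apical, though the ring they close with silicon confines them to neighbouring sites. It expected the small silyl group, with three hydrogens on silicon, to reach that arrangement with particular ease. It also expected the pi system to relay the bonding change. The forecaster reasoned that both ends were silyl enol ethers of one diketone and should lie close in energy. From that balance it concluded that the transition state would be central. The two silicon-oxygen distances should be almost equal, and in the forecaster's picture both should be stretched like apical bonds at pentacoordinate silicon. The forecaster assumed a slight lean toward the product, and it expected O1-Si8 to stay slightly longer than O7-Si8. The forecaster concluded by naming a figure for the barrier and a figure for each of these distances.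

The calculation locates a saddle point with a single imaginary frequency of 265i cm-1. Of the stretching of the two forming and breaking bonds in the imaginary mode, O7-Si8 makes up 50%, and of the stretching of the two forming and breaking bonds in the imaginary mode, O1-Si8 makes up 50%. The silyl group starts out with O1-Si8 measuring 1.73 Å at the reactant end of the path and finishes with O7-Si8 measuring 1.73 Å at the product end of the path. Between these minima, the optimised structure has O7-Si8 measuring 1.89 Å at the transition state; the forecast of 1.93 Å for O7-Si8 was 0.04 Å too long, which counts as a hit. The second silicon-oxygen distance comes out as O1-Si8 measuring 1.89 Å, and the forecast of 1.98 Å for O1-Si8 was 0.09 Å too long, which counts as a hit.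

How far have the bonds come at this point? Bond orders are Wiberg bond orders in the IAO basis and charges are IAO charges, at B3LYP-D3(BJ)/def2-SVP. The two bonds at silicon show O7-Si8 with a bond order of 0.48 at the transition state and O1-Si8 with a bond order of 0.48. Along the chain from O1 to O7, the structure shows C2-C5 with a bond order of 1.32 and C9-O1 with a bond order of 1.38. The same chain also has O7-C2 with a bond order of 1.36 and C5-C9 with a bond order of 1.37. The two oxygens start with -0.53 e on O1 at the reactant end of the path and -0.46 e on O7. The saddle point has -0.48 e on O1 at the transition state and -0.48 e on O7. For silicon the pair of values is 0.87 e on Si8 at the reactant end of the path and 0.85 e on Si8 at the transition state. O7-Si8 has covered 60% of the way to its product bond order, and O1-Si8 has covered 40% of the way to its product bond order. On average the two forming and breaking bonds stand at 50% of their change in bond order, with a synchronicity of 0.81 at the transition state. The blind forecast that the transition state would be central holds: the transition state is central.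

The energies come next, and barriers are counted from the minimum at the reactant end of the path; unless something else is named they are given in electronic energy, in the gas phase, at ωB97M-V/def2-TZVP//B3LYP-D3(BJ)/def2-SVP. The two silyl enol ethers are separated by a reaction energy of 0.9 kcal/mol in electronic energy between the minima at the two ends of the path at ωB97M-V/def2-TZVP//B3LYP-D3(BJ)/def2-SVP in the gas phase. The climb to the saddle point comes out as a 4.6 kcal/mol barrier in electronic energy above the minimum at the reactant end of the path at ωB97M-V/def2-TZVP//B3LYP-D3(BJ)/def2-SVP in the gas phase. The blind forecast of 12.0 kcal/mol for the barrier in electronic energy above the minimum at the reactant end of the path at ωB97M-V/def2-TZVP//B3LYP-D3(BJ)/def2-SVP in the gas phase was 7.4 kcal/mol too high.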